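In `C[C:4](=[CH2:9])[C:1](F)=[CH2:8].COC(OC)[CH:2]=[O:5]>>COC(OC)[C@H:2]1[CH2:8][C:1](F)=[C:4](C)[CH2:9][O:5]1` two bonds have to be made, C8-C2 and C9-O5, and the same two are made in each member of this series. C2-O5 drops to a single bond. C8-C1 drops to a single bond, C4-C9 drops to a single bond, and C1-C4 rises to a double bond. The reacting atoms C8, C1, C4, C9, O5 and C2 form a ring of six atoms at the transition state.

What does each partner bring? The diene `[CH2:9]=[C:4](C)[C:1](=[CH2:8])F` is common to all four members: it carries fluorine on C1 and a methyl group on C4, with C8 and C9 as its two methylene ends. The aldehyde supplies C2 and O5, and this partner alone changes. In `COC([CH:2]=[O:5])OC` the group on C2 is dimethoxymethyl, in `O=CC(F)F` difluoromethyl, in `O=CC1OCCO1` 1,3-dioxolan-2-yl and in `O=Cc1ncco1` oxazol-2-yl.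

Where does that group sit relative to the reacting atoms? It hangs directly on C2, the carbon at which C8-C2 forms, and its own atoms stay out of the new ring. In each case the atom bound to C2 is a carbon carrying two atoms other than carbon or hydrogen: two oxygens in dimethoxymethyl and in 1,3-dioxolan-2-yl, two fluorines in difluoromethyl, an oxygen and a nitrogen in oxazol-2-yl. Dimethoxymethyl and 1,3-dioxolan-2-yl form a pair as drawn, the two oxygens open-chain in the first and tied into a five-membered ring in the second. Oxazol-2-yl is the one group with no hydrogen on that carbon, which belongs to a five-membered ring of its own.

How high is the climb for each group? Here the level is ωB97M-V/def2-TZVP//B3LYP-D3(BJ)/def2-SVP in the gas phase, energies are told in electronic energy and a barrier is measured from the separated molecules, save where something else is named. The members are compared by their exo transition states, and the endo ones are left out. For the four aldehydes, in rising order of the barrier in electronic energy above the separated molecules at ωB97M-V/def2-TZVP//B3LYP-D3(BJ)/def2-SVP in the gas phase: the difluoromethyl member, 18.8 kcal/mol, and the 1,3-dioxolan-2-yl member, 18.9 kcal/mol, about the same; the dimethoxymethyl member, 21.4 kcal/mol; the oxazol-2-yl member, 24.1 kcal/mol.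

Now the energy of the whole reaction, with the ring closed. For the same four partners, in rising order of the reaction energy in electronic energy between the separate, relaxed molecules of the two sides at ωB97M-V/def2-TZVP//B3LYP-D3(BJ)/def2-SVP in the gas phase: the difluoromethyl member, -34.1 kcal/mol; the 1,3-dioxolan-2-yl member, -32.9 kcal/mol; the dimethoxymethyl member, -31.8 kcal/mol; the oxazol-2-yl member, -28.5 kcal/mol. Does the reaction energy go along with the barrier here? Among the four members, in every pair that differs in both, the lower barrier in electronic energy above the separated molecules at ωB97M-V/def2-TZVP//B3LYP-D3(BJ)/def2-SVP in the gas phase goes with the lower reaction energy between the separate, relaxed molecules of the two sides.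

The next question concerns the transition state itself: how far have the new bonds come there? Bond orders are Wiberg bond orders in the IAO basis, at B3LYP-D3(BJ)/def2-SVP. For the carbon-oxygen bond, in rising order of the share of its change in bond order that C9-O5 has made at the transition state: the difluoromethyl member, 31%, and the 1,3-dioxolan-2-yl member, 32%, and the dimethoxymethyl member, 34%, about the same; the oxazol-2-yl member, 42%. C8-C2 has covered 48% of the way to its product bond order at the transition state of the difluoromethyl member, and C8-C2 has covered 49% of the way to its product bond order at the transition state of the 1,3-dioxolan-2-yl member. C8-C2 has covered 47% of the way to its product bond order at the transition state of the dimethoxymethyl member, and C8-C2 has covered 42% of the way to its product bond order at the transition state of the oxazol-2-yl member. Within single members the two new bonds can be set side by side: at the transition state of the difluoromethyl member, C9-O5 is less advanced than C8-C2, and C8-C2 is further along than C9-O5 at the transition state of the 1,3-dioxolan-2-yl member. C9-O5 and C8-C2 are about equally far along at the transition state of the oxazol-2-yl member. As to the place on the path, the transition state of the difluoromethyl member is early, while the transition state of the 1,3-dioxolan-2-yl member is central. The calculation also has it that the transition state of the dimethoxymethyl member is central, and the transition state of the oxazol-2-yl member is central.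

What remains is the geometry of the saddle point. At the forming carbon-carbon bond, in rising order of the length of C8-C2 at the transition state: the 1,3-dioxolan-2-yl member, 2.02 Å, and the difluoromethyl member, 2.03 Å, and the dimethoxymethyl member, 2.05 Å, about the same; the oxazol-2-yl member, 2.16 Å. The optimised structures have C9-O5 measuring 2.12 Å at the transition state of the difluoromethyl member and C9-O5 measuring 2.09 Å at the transition state of the 1,3-dioxolan-2-yl member. The other two partners give C9-O5 measuring 2.06 Å at the transition state of the dimethoxymethyl member and C9-O5 measuring 1.94 Å at the transition state of the oxazol-2-yl member. Does the C9-O5 distance at the transition state go along with the barrier? Among the four members, in every pair that differs in both, the lower barrier in electronic energy above the separated molecules at ωB97M-V/def2-TZVP//B3LYP-D3(BJ)/def2-SVP in the gas phase goes with the longer C9-O5 distance at the transition state; in one further pair the barrier differs though that distance does not.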